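`[CH:1]#[N+:7][O-:6].CO[C:2]1=[CH:4]C(=O)CCC1>>CO[C@@:2]12CCCC(=O)[C@@H:4]1[O:6][N:7]=[CH:1]2`

`Cl[C:1]#[N+:7][O-:6].CO[C:2]1=[CH:4]C(=O)CCC1>>CO[C@@:2]12CCCC(=O)[C@@H:4]1[O:6][N:7]=[C:1]2Cl`

The pair shown is made of two reactions of a single class: from left to right as drawn, a 1,3-dipolar cycloaddition of a nitrile oxide to an alkene each time.

The single change between the two: the group on C1 is hydrogen in the hydrogen member and chlorine in the chloro member. Each left-hand side holds two molecules. One is the nitrile oxide, with C1 triple-bonded to N7, N7 bonded to O6, a formal plus charge on N7 and a formal minus charge on O6. The other, shared by both members, is a six-membered ring ketone with a methoxy group on C2, a double bond from C2 to C4, and C4 attached to the ketone carbon. Each right-hand side holds one bicyclic molecule: a five-membered ring of C1, N7, O6, C4 and C2, fused to the six-membered ring along C2-C4. Two bonds form, C1-C2 and O6-C4. C2-C4 drops to a single bond. C1-N7 is drawn triple on the left and double on the right. The formal charges on N7 and O6 are gone from the right-hand side, and no pair of atoms bonded on the left stands unbonded on the right. The changed group sits directly on C1 on both sides, so it stands on an atom whose bonds change.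

Two reaction energies within 1.0 kcal/mol of each other are too close to call; otherwise the more negative one is named as the lower; neither the kind of energy nor the medium changes: each number is an electronic reaction energy in the gas phase; structures are not part of the comparison: reactants and products are those optimised at B3LYP-D3(BJ)/def2-SVP for both levels; right-hand side less left-hand side, taken between the separate, relaxed molecules of the two sides: that is either member's reaction energy.

At B3LYP-D3(BJ)/def2-SVP the hydrogen member shows a reaction energy of -24.5 kcal/mol, the chloro member one of -36.5 kcal/mol: a difference of 12.0 kcal/mol, and the chloro member lies lower.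

At B3LYP-D3(BJ)/def2-TZVP, -21.0 kcal/mol is computed as the reaction energy of the hydrogen member, -32.2 kcal/mol as that of the chloro member, so that the chloro member lies 11.2 kcal/mol lower.

Run the chloro member's reaction forwards and the hydrogen member's backwards, on paper: the energy of that exchange is the chloro member's reaction energy less the hydrogen member's.

The step from B3LYP-D3(BJ)/def2-SVP to B3LYP-D3(BJ)/def2-TZVP changes the reaction energy of the hydrogen member by +3.5 kcal/mol and that of the chloro member by +4.3 kcal/mol; the difference was -12.0 kcal/mol and becomes -11.2 kcal/mol: a change of 0.8 kcal/mol.

For this class the count runs over 865 pairs, which draw on 961 reactions: the median shift of a reaction energy is 4.4 kcal/mol in size, the median change of a difference 0.5 kcal/mol; eight in ten differences change by 0.9 kcal/mol or less; 624 pairs can be ranked at B3LYP-D3(BJ)/def2-SVP, and at B3LYP-D3(BJ)/def2-TZVP the ranking is unchanged in 541, reversed in none and lost, as too close, in 83; this pair was itself counted.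

For one more pair from the class, estimate the difference at B3LYP-D3(BJ)/def2-TZVP by the one at B3LYP-D3(BJ)/def2-SVP; eight times out of ten the two lie within 0.9 kcal/mol; of the 624 ranked pairs the ranking survives in 541; one reaction energy alone shifts by 4.4 kcal/mol in the median, at least double the 0.5 kcal/mol of a difference; agreement between the two settings is counted; the accuracy of either level is a separate matter.

This pair's own difference changes by 0.8 kcal/mol between the two settings, within the rule's 0.9 kcal/mol; and the chloro member keeps the lower reaction energy from B3LYP-D3(BJ)/def2-SVP to B3LYP-D3(BJ)/def2-TZVP.

How often such an estimate holds was counted on some computed cases of the class; for further cases it may hold less often.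

The reaction energies are better taken from ωB97M-V/def2-TZVP, which on the same geometries gives -32.6 kcal/mol for the hydrogen member and -45.1 kcal/mol for the chloro member.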